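Which bonds have to be made and broken in `O=[C:3]=[CH:2]Br.CC(C)[CH:9]=[O:1]>>CC(C)[C@@H:9]1[C@@H:2](Br)[C:3](=O)[O:1]1`? Two bonds form, C2-C9 and C3-O1. None breaks as drawn. C2-C3 drops to a single bond, and C9-O1 drops to a single bond.

The step drawn here, read from left to right, is a [2+2] cycloaddition of a ketene with a carbonyl compound to a beta-lactone.

What is the ketene here? It is bromoketene, a chain of two carbons capped by an oxygen. C3 is the central carbon: it has one double bond to that terminal oxygen and one double bond to C2, and it carries no further group. C2 is the end carbon of the chain, and it bears one bromine and one hydrogen.

What is the carbonyl compound? It is isobutyraldehyde, an aldehyde. C9 is its carbonyl carbon, joined by a double bond to O1. C9 also bears one hydrogen and an isopropyl group, and none of the bonds inside that group appears among the changes.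

Which atom of one molecule meets which atom of the other? The carbon with the bromine, C2, is joined to the aldehyde carbon, C9. The central ketene carbon, C3, is joined to the aldehyde oxygen, O1. Both atoms of the carbonyl group of the aldehyde thus find a partner in the ketene.

What is new in the product? It holds a four-membered ring of O1, C3, C2 and C9. The ring carbon C3 bears a carbonyl oxygen outside the ring, and with O1 it makes up a cyclic ester. C2 and C9 are now stereocentres, each drawn with a defined configuration.

B3LYP-D3(BJ)/def2-SVP, gas phase, for energies, geometries and harmonic frequencies alike; in this class two molecules meet at the saddle point, and both barriers count from the separated molecules.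

The energy that vibrations keep at absolute zero, the zero-point energy, differs between starting point and saddle point: that difference is added.

A correction of +1.6 kcal/mol leads from 14.1 kcal/mol in electronic energy to 15.7 kcal/mol with zero-point energy.

Four in five of 380 counted reactions of the class show a correction from +1.2 kcal/mol to +1.9 kcal/mol, median +1.6 kcal/mol.

For a further reaction of the class: its electronic barrier plus 1.6 kcal/mol, margin 0.4 kcal/mol: enough in at least four of five counted reactions.

14.1 kcal/mol plus 1.6 kcal/mol makes 15.7 kcal/mol; computed: 15.7 kcal/mol; the gap, 0.0 kcal/mol, lies inside the margin.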